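`CC(=O)O[C:2]([CH:6]=[CH2:5])=[CH2:4].c1coc(C[CH:7]=[O:8])c1`

Note to self: read the drawing first. The ester group sits on C2, bonded to both C4 and C6, and C4 and C5 are the two methylene ends of the diene `C=CC(=C)OC(C)=O`. In the aldehyde `[O:8]=[CH:7]Cc1ccco1`, the carbonyl carbon C7 carries O8 and a methylene that leads to the furan ring. The whole step as drawn: `CC(=O)O[C:2]([CH:6]=[CH2:5])=[CH2:4].c1coc(C[CH:7]=[O:8])c1>>CC(=O)O[C:2]1=[CH:6][CH2:5][C@@H:7](Cc2ccco2)[O:8][CH2:4]1`

Two bonds form, C5-C7 and C4-O8. C2-C6 rises to a double bond, while C5-C6, C2-C4 and C7-O8 each drop to a single bond. The product `CC(=O)O[C:2]1=[CH:6][CH2:5][C@@H:7](Cc2ccco2)[O:8][CH2:4]1` has a six-membered ring with O8 in it. The step drawn here, read from left to right, is a hetero-Diels-Alder reaction of a diene with a heterodienophile.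

The forecaster reasoned that the ester oxygen would act as a mild donor, mainly toward C4. It judged the pairing of C4 with O8 a poor electronic match. That would leave C7 to bond to the less activated end, C5. The forecaster assumed that the aldehyde had no strong activation. That mismatch and the missing activation should put the barrier above that of an activated all-carbon case. For the reaction energy, the forecaster reasoned that the strong carbonyl pi bond would make the exchange of pi bonds for sigma bonds less rewarding than in an all-carbon case. It still expected the step to run downhill.

Now the height of the climb. Unless something else is named, barriers are counted from the separated molecules and given in electronic energy, in the gas phase, at ωB97M-V/def2-TZVP//B3LYP-D3(BJ)/def2-SVP. The transition state is endo, and its reacting atoms form a ring of six. For this saddle point the calculation gives a barrier of 24.1 kcal/mol in electronic energy above the separated molecules at ωB97M-V/def2-TZVP//B3LYP-D3(BJ)/def2-SVP in the gas phase. The blind forecast of 29.0 kcal/mol for the barrier in electronic energy above the separated molecules at ωB97M-V/def2-TZVP//B3LYP-D3(BJ)/def2-SVP in the gas phase lies 4.9 kcal/mol over the calculated value.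

On to the level of theory. Level after level on the same structures (the saddle point and the minima on both sides, from B3LYP-D3(BJ)/def2-SVP), the barrier in electronic energy above the separated molecules in the gas phase reads 18.2 kcal/mol at B3LYP-D3(BJ)/def2-SVP, 23.3 kcal/mol at M06-2X/6-311+G(d,p), 16.7 kcal/mol at PBE0-D3(BJ)/def2-SVP, 21.7 kcal/mol at ωB97X-D/def2-SVP and 24.1 kcal/mol at ωB97M-V/def2-TZVP. Now each shift on its own. With B3LYP-D3(BJ)/def2-SVP as the reference, M06-2X/6-311+G(d,p)//B3LYP-D3(BJ)/def2-SVP gives a barrier, counted from the separated molecules, that is 5.1 kcal/mol higher, in electronic energy in the gas phase. Next, with B3LYP-D3(BJ)/def2-SVP as the reference, ωB97X-D/def2-SVP//B3LYP-D3(BJ)/def2-SVP gives a barrier, counted from the separated molecules, that is 3.5 kcal/mol higher, in electronic energy in the gas phase. Third, with B3LYP-D3(BJ)/def2-SVP as the reference, PBE0-D3(BJ)/def2-SVP//B3LYP-D3(BJ)/def2-SVP gives a barrier, counted from the separated molecules, that is 1.5 kcal/mol lower, in electronic energy in the gas phase.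

Continuum solvents come last, two models for each of two solvents. Going from the gas phase to a conductor-like polarizable continuum model of acetonitrile at B3LYP-D3(BJ)/def2-SVP, in electronic energy, raises the barrier, counted from the separated molecules, by 1.3 kcal/mol. With the second model, going from the gas phase to the SMD (solvation model based on density) continuum model of acetonitrile at B3LYP-D3(BJ)/def2-SVP, in electronic energy, raises the barrier, counted from the separated molecules, by 1.1 kcal/mol. Then the other solvent. Going from the gas phase to a conductor-like polarizable continuum model of toluene at B3LYP-D3(BJ)/def2-SVP, in electronic energy, moves the barrier, counted from the separated molecules, by 0.7 kcal/mol: the two values count as about the same. Its second model completes the set: going from the gas phase to the SMD (solvation model based on density) continuum model of toluene at B3LYP-D3(BJ)/def2-SVP, in electronic energy, moves the barrier, counted from the separated molecules, by 0.9 kcal/mol: the two values count as about the same.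

Where the step leads comes at the end. The step ends at a reaction energy of -23.4 kcal/mol in electronic energy between the minima at the two ends of the path at ωB97M-V/def2-TZVP//B3LYP-D3(BJ)/def2-SVP in the gas phase. The path also has a reaction energy of -20.8 kcal/mol in electronic energy between the minima at the two ends of the path at B3LYP-D3(BJ)/def2-SVP in the gas phase. The step further shows a reaction energy of -30.3 kcal/mol in electronic energy between the separate, relaxed molecules of the two sides at ωB97M-V/def2-TZVP//B3LYP-D3(BJ)/def2-SVP in the gas phase. The blind forecast of -14.0 kcal/mol for the reaction energy in electronic energy between the separate, relaxed molecules of the two sides at ωB97M-V/def2-TZVP//B3LYP-D3(BJ)/def2-SVP in the gas phase lies 16.3 kcal/mol over the calculated value.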